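Which groups sit on the reacting atoms? The step as drawn is `O=[C:8]1[O:10][C@@H:11]2[CH:4]=[CH:6][C@@:1]1(C(F)(F)F)[CH:3]=[C:7]2c1ccco1>>O=[C:8]=[O:10].FC(F)(F)[c:1]1[cH:6][cH:4][cH:11][c:7](-c2ccco2)[cH:3]1`. C1 is a bridgehead carbon and carries the trifluoromethyl group. It is bonded to C8, the carbonyl carbon of the lactone bridge. O10 links C8 to the other bridgehead, C11, which carries a hydrogen. Next to C11 stands C7, and C7 carries the furyl group. What has to break? C1-C8 and C11-O10 break, C8 and O10 leave as `O=C=O`, and the carbons C1, C6, C4, C11, C7 and C3 remain as the benzene ring of `FC(F)(F)c1cccc(-c2ccco2)c1`.

As drawn, from left to right, this step is a retro-Diels-Alder loss of carbon dioxide from the bicyclic adduct of a 2-pyrone and an alkyne.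

What could be said of the energy from the drawing alone? The forecaster expected the trifluoromethyl and furyl groups to matter only at the margins. It reasoned that the barrier should be the ordinary one for losing carbon dioxide from a bridged lactone. It expected the step to run downhill because a benzene ring would form and very stable carbon dioxide would leave. It thought the release of the bicyclic skeleton should help too.

Before any number, what does a barrier mean here? Unless something else is named, an energy here is an electronic energy at ωB97M-V/def2-TZVP on geometries from B3LYP-D3(BJ)/def2-SVP in the gas phase, and a barrier is counted from the reactant at its lowest located minimum. On that footing the calculation finds a 20.3 kcal/mol barrier in electronic energy above the reactant at its lowest located minimum at ωB97M-V/def2-TZVP//B3LYP-D3(BJ)/def2-SVP in the gas phase. The blind forecast of 23.0 kcal/mol for the barrier in electronic energy above the reactant at its lowest located minimum at ωB97M-V/def2-TZVP//B3LYP-D3(BJ)/def2-SVP in the gas phase came out 2.7 kcal/mol too high.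

Is that bare figure the one to quote? The vibrations deserve a question of their own, and they bring an 18.6 kcal/mol barrier in electronic energy with zero-point energy above the reactant at its lowest located minimum at ωB97M-V/def2-TZVP//B3LYP-D3(BJ)/def2-SVP in the gas phase. The enthalpy of activation is the enthalpy difference between saddle point and reactant, which takes in the electronic energy, the zero-point energy, the thermal motion and the pressure-volume term. The saddle point then stands at an 18.7 kcal/mol barrier in enthalpy above the reactant at its lowest located minimum at ωB97M-V/def2-TZVP//B3LYP-D3(BJ)/def2-SVP in the gas phase. Next comes the free energy, with an 18.3 kcal/mol barrier in free energy (harmonic, 1 atm) above the reactant at its lowest located minimum at ωB97M-V/def2-TZVP//B3LYP-D3(BJ)/def2-SVP in the gas phase. What does the standard state do? The answer is an 18.3 kcal/mol barrier in free energy (harmonic, 1 M) above the reactant at its lowest located minimum at ωB97M-V/def2-TZVP//B3LYP-D3(BJ)/def2-SVP in the gas phase. And the low modes? Their treatment gives an 18.4 kcal/mol barrier in free energy (low modes after Grimme, 1 atm) above the reactant at its lowest located minimum at ωB97M-V/def2-TZVP//B3LYP-D3(BJ)/def2-SVP in the gas phase. With the other standard state, the figure is an 18.4 kcal/mol barrier in free energy (low modes after Grimme, 1 M) above the reactant at its lowest located minimum at ωB97M-V/def2-TZVP//B3LYP-D3(BJ)/def2-SVP in the gas phase.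

Does the electronic barrier depend on the method? Keeping the structures of the saddle point and of the minima on both sides as B3LYP-D3(BJ)/def2-SVP gave them, the barrier in electronic energy above the reactant at its lowest located minimum in the gas phase is 15.7 kcal/mol at B3LYP-D3(BJ)/def2-SVP, 13.9 kcal/mol at B3LYP-D3(BJ)/def2-TZVP, 20.2 kcal/mol at M06-2X/6-311+G(d,p), 20.5 kcal/mol at M06-2X/def2-TZVP and 20.3 kcal/mol at ωB97M-V/def2-TZVP. How far does each method stand from the one that made the geometries? Set against B3LYP-D3(BJ)/def2-SVP, B3LYP-D3(BJ)/def2-TZVP//B3LYP-D3(BJ)/def2-SVP lowers the barrier, counted from the reactant at its lowest located minimum, by 1.8 kcal/mol, both in electronic energy in the gas phase. Set against B3LYP-D3(BJ)/def2-SVP, M06-2X/6-311+G(d,p)//B3LYP-D3(BJ)/def2-SVP raises the barrier, counted from the reactant at its lowest located minimum, by 4.5 kcal/mol, both in electronic energy in the gas phase. Set against B3LYP-D3(BJ)/def2-SVP, M06-2X/def2-TZVP//B3LYP-D3(BJ)/def2-SVP raises the barrier, counted from the reactant at its lowest located minimum, by 4.8 kcal/mol, both in electronic energy in the gas phase.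

Where does the step lead? The path has a reaction energy in electronic energy between the minima at the two ends of the path at B3LYP-D3(BJ)/def2-SVP in the gas phase that comes to -54.5 kcal/mol. It also has a reaction energy in electronic energy between the minima at the two ends of the path at ωB97M-V/def2-TZVP//B3LYP-D3(BJ)/def2-SVP in the gas phase that comes to -49.6 kcal/mol. The step shows a reaction energy in electronic energy between the separate, relaxed molecules of the two sides at ωB97M-V/def2-TZVP//B3LYP-D3(BJ)/def2-SVP in the gas phase that comes to -45.9 kcal/mol. The blind forecast of -42.0 kcal/mol for the reaction energy in electronic energy between the separate, relaxed molecules of the two sides at ωB97M-V/def2-TZVP//B3LYP-D3(BJ)/def2-SVP in the gas phase came out 3.9 kcal/mol too high.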